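Start with the groups on and next to the reacting atoms, and read them off the drawing: `Br[c:6]1[cH:9][cH:1]o[cH:7]1.C[C:4](c1ncco1)=[S:5]>>C[C@@:4]1(c2ncco2)[C@H:7]2O[C@H:1]([CH:9]=[C:6]2Br)[S:5]1`. As drawn, from left to right, this step is a hetero-Diels-Alder reaction of a diene with a thiocarbonyl compound.

What is the diene here? It is the bromofuran, with C7, C6, C9 and C1 running round its ring and double bonds drawn at C7-C6 and C9-C1. Its two ends, C7 and C1, each carry one hydrogen, and each is bonded to the ring oxygen. Bromine sits on C6, right beside C7, while C9 carries a hydrogen. And the partner? It is a thioketone with a carbon-sulfur double bond, C4-S5. C4 bears a methyl group and an oxazole ring, joined through the ring carbon between that ring's nitrogen and oxygen.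

Which bonds change? Two bonds form, C7-C4 and C1-S5. C4-S5 drops to a single bond, C7-C6 and C9-C1 each drop to a single bond, and C6-C9 rises to a double bond. What is new in the product? A new ring holds C4 and S5 and is bridged by the furan oxygen; C4 now bears four different groups, and bromine stands on the new double bond.

Both barriers start from the separated molecules; B3LYP-D3(BJ)/def2-SVP, gas phase, is the level of geometries, harmonic frequencies and energies alike; in this class two molecules meet at the saddle point. At absolute zero the vibrations still hold energy, the zero-point energy; its change up to the saddle point corrects the electronic barrier. This step's barrier is 7.0 kcal/mol in electronic energy and 8.2 kcal/mol with zero-point energy: a correction of +1.2 kcal/mol. 148 of this class's steps give a median correction of +1.4 kcal/mol; their middle four fifths span +0.9 kcal/mol to +1.8 kcal/mol; the step told here lies inside that range. Adding 1.4 kcal/mol to the electronic barrier of each of these steps gave the one with zero-point energy to within 0.5 kcal/mol in at least four cases in five: the margin to keep. On this step the rule predicts 8.4 kcal/mol, the calculation finds 8.2 kcal/mol, 0.2 kcal/mol away, inside the margin.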